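The groups at the reacting atoms can be read directly from the drawn reaction: `CC[C@:9]1(C(=O)N(C)C)[CH2:2][C:5](=O)[O:3]1>>CC[C:9](C(=O)N(C)C)=[CH2:2].O=[C:5]=[O:3]`. The step drawn here, read from left to right, is a loss of carbon dioxide from a beta-lactone ([2+2] cycloreversion to an alkene). In the reactant, `CC[C@:9]1(C(=O)N(C)C)[CH2:2][C:5](=O)[O:3]1`, C9 carries an ethyl group and a dimethylamide group, whose carbonyl carbon is bonded directly to C9. Besides these two substituents, C9 has ring bonds to O3 and to the methylene carbon C2, which bears two hydrogens and lies in the four-membered ring between C9 and C5. C5 is the lactone carbonyl carbon: it holds an exocyclic oxygen by a double bond and has single bonds to C2 and O3. C9 is a stereocentre as drawn in the reactant; in the alkene `[CH2:2]=[C:9](CC)C(=O)N(C)C` it has three neighbours and is no stereocentre. Two bonds break, C2-C5 and C9-O3. C2-C9 rises to a double bond, and C2 becomes the methylene end of the alkene. O3-C5 rises to a double bond, and C5 leaves with both its oxygens as `O=C=O`. The geometries are those optimised in the gas phase, and a solvent model enters by single-point energies on them; one level serves throughout, B3LYP-D3(BJ)/def2-SVP, and the energies are electronic; each barrier stands above the reactant at its lowest located minimum. For this step the calculation gives a barrier of 34.5 kcal/mol in the gas phase and of 30.8 kcal/mol in a conductor-like polarizable continuum model of acetonitrile, and the shift is -3.7 kcal/mol. Across the 172 steps counted in this class, the median of the shifts is -4.1 kcal/mol, and -6.8 kcal/mol to -0.6 kcal/mol is the span of eight in ten; this step is one of the counted; it lies within that span. When a further step of the class is taken up, the barrier in the gas phase less 4.1 kcal/mol serves as the estimate of the one in the conductor-like model of acetonitrile; the margin on that is 3.5 kcal/mol (so far does the span reach from its median); the margin takes up the spread of the shift: how near a continuum model comes to a real solvent is another matter; with 3.5 kcal/mol of margin on 4.1 kcal/mol, eight cases of ten share the sign of the shift, while its size runs from -6.8 kcal/mol to -0.6 kcal/mol. Carried out on this step, the rule gives 34.5 kcal/mol less 4.1 kcal/mol, that is 30.4 kcal/mol, while the conductor-like model of acetonitrile gives 30.8 kcal/mol, so that 0.4 kcal/mol lies between the two, inside the margin; the barrier in the gas phase, left as it is, lies 3.7 kcal/mol from the value computed in the conductor-like model of acetonitrile.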